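Notes on this step, starting with what sits where in `C[Si:9](C)(C)[CH2:7][C:5](C1OCCO1)=[O:4]>>C[Si:9](C)(C)[O:4][C:5](C1OCCO1)=[CH2:7]`. Si9 carries three methyl groups and is bonded to C7, a methylene carbon with two hydrogens. C7 is bonded to C5, the carbonyl carbon of a ketone, and O4 is the carbonyl oxygen, with C5 as its one neighbour. The third substituent on C5 is a saturated ring, attached through its acetal carbon.

The step drawn here, read from left to right, is a 1,3-shift of a silyl group from carbon to oxygen.

That ring has five members, two oxygens and three carbons, and the acetal carbon stands between the two oxygens. None of its atoms carries a label, and its bonds are drawn identically on both sides of the arrow. The three methyl groups on silicon are likewise drawn unchanged, as are the two hydrogens on the methylene carbon. All the bond changes lie among four atoms: Si9, C7, C5 and O4. Si9-C7 breaks and Si9-O4 forms. In the same step C7-C5 rises to a double bond and C5-O4 drops to a single bond. One molecule stands on each side of the arrow, the two are isomers, and neither carries a formal charge. The product, `[CH2:7]=[C:5]([O:4][Si:9](C)(C)C)C1OCCO1`, is a silyl enol ether: new in it are the silicon-oxygen single bond at O4 and the carbon-carbon double bond, which leaves C7 a terminal methylene and C5 an alkene carbon that still bears the ring.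

B3LYP-D3(BJ)/def2-SVP, gas phase, for energies, geometries and harmonic frequencies alike; in this class one molecule passes through the saddle point, and both barriers count from the reactant at its lowest located minimum. Vibrations keep half a quantum each even at absolute zero: the zero-point energy; its change on the way to the saddle point goes into the barrier. In electronic energy 37.2 kcal/mol, with zero-point energy 35.9 kcal/mol: this reaction's correction comes to -1.3 kcal/mol. Over 135 counted reactions of the class: a median of -1.0 kcal/mol, -1.2 kcal/mol to -0.8 kcal/mol for four in five. What to try on a further reaction of the class: take off 1.0 kcal/mol, allow a margin of 0.2 kcal/mol; at least four cases in five stayed inside that. For this reaction the median correction gives 36.2 kcal/mol, the computed barrier 35.9 kcal/mol: a gap of 0.3 kcal/mol, outside the margin.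

How often such an estimate holds was counted on some computed cases of the class; for further cases it may hold less often.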